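Which bonds change in the step `CC(=O)/[CH:3]=[N+:7](\C)[CH2-:1].CO[C:9](C)=[CH2:6]>>CO[C@@:9]1(C)[C@@H:3](C(C)=O)[N:7](C)[CH2:1][CH2:6]1`, and what does its barrier say for a next step of the same class? In `CC(=O)/[CH:3]=[N+:7](\C)[CH2-:1]`, C3 bears an acetyl group and one hydrogen and is doubly bonded to N7; N7 carries a methyl group and the positive charge, and its other neighbour, C1, is a methylene end with the negative charge. In `CO[C:9](C)=[CH2:6]`, C9 bears a methoxy group and a methyl group and is doubly bonded to C6, a terminal methylene carbon. The step drawn here, read from left to right, is a 1,3-dipolar cycloaddition of an azomethine ylide to an alkene. C3-C9 forms between the carbon with the acetyl group and the carbon with the methoxy group, and C1-C6 forms between the two methylene ends. C9-C6 drops to a single bond. The product `CO[C@@:9]1(C)[C@@H:3](C(C)=O)[N:7](C)[CH2:1][CH2:6]1` holds a new five-membered ring of four carbons and one nitrogen. In it, C9 is a ring carbon with four bonds to carbon and oxygen, C3 is a ring carbon bonded to N7 by a single bond, and N7 is a neutral amine nitrogen. Barriers from the separated molecules, in electronic energy, in the gas phase, on geometries optimised at B3LYP-D3(BJ)/def2-SVP. The transition state computed for this step is the exo one; the endo one lies lower in energy. Endo and exo go by the alkene's methyl group here, and not by its ether group. -0.6 kcal/mol: by so much this step's barrier moves from M06-2X/def2-TZVP, 11.2 kcal/mol, to ωB97M-V/def2-TZVP, 10.6 kcal/mol. The median move among 170 steps of its class computed alike is -0.3 kcal/mol; between -0.8 kcal/mol and +0.1 kcal/mol fall eight of ten moves: this step lies inside that span. Little comes from the class's median move, -0.3 kcal/mol, so look to the allowance; the class's median added to the barrier at M06-2X/def2-TZVP estimates the barrier at ωB97M-V/def2-TZVP for a next step computed alike, 0.5 kcal/mol being the allowance: eight of ten or more of the steps counted came within the allowance. Left as it stands, this step's 11.2 kcal/mol at M06-2X/def2-TZVP lies 0.6 kcal/mol from its barrier at ωB97M-V/def2-TZVP; the median puts the sum at 10.9 kcal/mol, a distance of 0.3 kcal/mol: within the allowance. The 170 steps counted do not include this step.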